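`O=c1o[cH:6][cH:5][cH:8][c:3]1F.CS[C:7]#[CH:4]>>CS[C:7]1=[CH:4][C@:3]2(F)C(=O)O[C@H:6]1[CH:5]=[CH:8]2`

`O=c1o[cH:6][cH:5][cH:8][c:3]1Cl.CS[C:7]#[CH:4]>>CS[C:7]1=[CH:4][C@:3]2(Cl)C(=O)O[C@H:6]1[CH:5]=[CH:8]2`

Taken from left to right as drawn, the one reaction is a Diels-Alder reaction of a 2-pyrone with an alkyne and so is the other.

The single change between the two structures is the halogen on C3: fluorine in the fluoro member, chlorine in the chloro member. The left-hand side of each reaction holds the halogenated pyrone, a six-membered ring, beside an alkyne that carries a methylsulfanyl group. C7 of the alkyne bears that group and C4 bears hydrogen. The right-hand side holds one bicyclic lactone built from both molecules. The bonds that the right-hand side has and the left-hand side has not are the same in both reactions: C3-C4 forms and C6-C7 forms. No bond breaks as drawn. Within the pyrone ring, C8-C5 rises to a double bond, while C3-C8 and C5-C6 each drop to a single bond. C4-C7, a triple bond on the left-hand side, is a double bond on the right-hand side. The halogen sits directly on C3, an atom whose bonds change, on both sides of each reaction. On the left-hand side C3 is a ring carbon of the pyrone; on the right-hand side it is a bridgehead bonded to the halogen, C4, C8 and the carbonyl carbon.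

Gas phase and electronic energy are common to the four reaction energies; both reaction energies are defined alike: the difference between the separate, relaxed molecules of the two sides, with the left-hand side subtracted; reactants and products keep the structures optimised at B3LYP-D3(BJ)/def2-SVP, at whichever level their energy is computed; lower means further towards the negative; at 1.0 kcal/mol or less apart, two reaction energies are too close to call.

At M06-2X/def2-TZVP the reaction energy of the fluoro member is -38.2 kcal/mol and that of the chloro member -36.0 kcal/mol; the difference comes to 2.2 kcal/mol, and the lower value belongs to the fluoro member.

At ωB97M-V/def2-TZVP, -42.8 kcal/mol is computed as the reaction energy of the fluoro member, -41.0 kcal/mol as that of the chloro member: the fluoro member is lower in reaction energy by 1.8 kcal/mol.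

Run the chloro member's reaction forwards and the fluoro member's backwards, on paper: the energy of that exchange is the chloro member's reaction energy less the fluoro member's.

As the level changes, the fluoro member's reaction energy shifts by -4.6 kcal/mol, the chloro member's by -5.0 kcal/mol; that takes the difference from +2.2 kcal/mol to +1.8 kcal/mol: a change of 0.4 kcal/mol.

The count for this class covers 533 pairs built from 315 reactions: this change of level shifts a reaction energy by 4.8 kcal/mol and the difference within a pair by 0.5 kcal/mol, median sizes; in eight pairs out of ten the difference changes by at most 0.8 kcal/mol; of 421 pairs with a lower member at M06-2X/def2-TZVP, that member is still the lower at ωB97M-V/def2-TZVP in 389, the other one in none, and the call is too close in 32; this pair is part of that count.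

Looking ahead to the next pair of this class, estimate the difference at ωB97M-V/def2-TZVP by the one at M06-2X/def2-TZVP; eight times out of ten the two lie within 0.8 kcal/mol; in 389 of the 421 ranked pairs the lower member stays the same; for a single reaction energy the median shift is 4.8 kcal/mol, two times the difference's 0.5 kcal/mol or more; the accuracy of either level is not what these counts test.

Carried over unchanged, this pair's difference would be off by 0.4 kcal/mol, within the 0.8 kcal/mol allowed; the fluoro member stays the lower member, at M06-2X/def2-TZVP and at ωB97M-V/def2-TZVP.

How often such an estimate holds was counted on some computed cases of the class; for further cases it may hold less often.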